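Question: from the structures alone, how high is the barrier for the fragmentation of `OC1CN=CN1O` into `O/C=N\O` and `C1=NC1`, how long are the two breaking bonds at the saddle point, and where along the path does that saddle point lie?

The forecaster thought at once of a ring that falls apart while a smaller ring closes. The labelled reaction is `O[N:8]1[CH:5]=N[CH2:2][CH:9]1O>>O/[N:8]=[CH:9]\O.N1=[CH:5][CH2:2]1`. The reactant is a five-membered ring. In it N8 bears a hydroxyl group and is bonded to both C5 and C9. C9 bears the other hydroxyl group and is bonded to the methylene carbon C2. C5 is doubly bonded to the unlabelled ring nitrogen, and that nitrogen is bonded to C2. To reach the products, C9-C2 breaks and N8-C5 breaks, and C2-C5 forms. The pair N8 and C9 then leaves with both hydroxyl groups as `O/C=N\O`. C2, C5 and the unlabelled nitrogen stay linked as the three-membered ring `C1=NC1`.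

The forecaster reasoned that two single bonds are given up for one single bond and one pi bond. It reasoned further that the small ring would be costly to build, so the step should run strongly upward in energy. The methylene carbon was thought to take on carbanion character as it lets go of C9, and the forecaster judged that such character would find poor support there. The forecaster pictured C2 having to swing across the ring toward C5 while both departing bonds stretch, and it expected the acute angle of the closing ring to add to the cost. From all this the forecaster concluded that the barrier should be very large. For the geometry, the forecaster expected the carbon-carbon bond to be stretched well past a normal single bond, and it expected the nitrogen-carbon bond to be somewhat shorter but also clearly broken. The forecaster argued that the products should lie much higher than the reactant and that the small ring would be mostly made at the top, so the transition state should come late.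

Now to the calculation, beginning with the geometry. The reacting atoms C2, C5, N8 and C9 form a ring of four atoms at the saddle point, which carries a single imaginary frequency of 513i cm-1. The carbon-carbon bond that has to go starts as C9-C2 measuring 1.54 Å at the reactant end of the path, and the optimised saddle point has C9-C2 measuring 1.93 Å at the transition state. On this distance, the forecast of 2.25 Å for C9-C2 was 0.32 Å too long. The second bond to be given up starts as N8-C5 measuring 1.40 Å at the reactant end of the path, and at the top of the path the structure shows N8-C5 measuring 1.51 Å at the transition state. The forecast of 2.05 Å for N8-C5 was 0.54 Å too long. The closing bond appears as C2-C5 measuring 1.63 Å, on its way to C2-C5 measuring 1.45 Å at the product end of the path.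

The motion across the top can be divided among the three bonds: C9-C2 makes up 88% of the stretching of the three forming and breaking bonds in the imaginary mode, while N8-C5 makes up 1% of the stretching of the three forming and breaking bonds in the imaginary mode.

How far has each bond come? A convention is needed for this question: by bond order is meant the Wiberg bond order in the IAO basis, by charge the IAO charge, at B3LYP-D3(BJ)/def2-SVP. For the bond between the two carbons of the future small ring, C2-C5 stands at 56% of its change in bond order at the transition state. For the ring carbon-carbon bond, C9-C2 stands at 47% of its change in bond order, and for the bond from nitrogen, N8-C5 stands at 23% of its change in bond order. Along the path C9-C2 changes before N8-C5, and along the path the bonds change in one stage. Over the three bonds, on average the three forming and breaking bonds stand at 42% of their change in bond order at the transition state. As to the place of the saddle point on the path, the blind forecast that the transition state would be late does not hold: the saddle point is central.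

The energies remain, and they need their convention too: the level is ωB97M-V/def2-TZVP//B3LYP-D3(BJ)/def2-SVP in the gas phase and the energies are given in electronic energy, unless something else is named; a barrier is counted from the minimum at the reactant end of the path. Between the ends of the path the calculation gives a reaction energy of 40.3 kcal/mol in electronic energy between the minima at the two ends of the path at ωB97M-V/def2-TZVP//B3LYP-D3(BJ)/def2-SVP in the gas phase. The climb to the saddle point comes out as a barrier of 95.3 kcal/mol in electronic energy above the minimum at the reactant end of the path at ωB97M-V/def2-TZVP//B3LYP-D3(BJ)/def2-SVP in the gas phase. Set against that figure, the blind forecast of 62.0 kcal/mol for the barrier in electronic energy above the minimum at the reactant end of the path at ωB97M-V/def2-TZVP//B3LYP-D3(BJ)/def2-SVP in the gas phase was 33.3 kcal/mol too low.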